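`O=C[C@@]1(CO)[NH:4][CH2:5]1`

Let us draw the ring in which the bonds change. It has three atoms: N4, C5 and H5. N4 and C5 are already neighbours in the aziridine ring of `O=C[C@@]1(CO)[NH:4][CH2:5]1`, and H5 sits on C5. The third ring atom of the aziridine is the quaternary carbon, which carries the aldehyde group and the hydroxymethyl group; neither of these groups appears among the reacting atoms.

What has to happen is short to write. C5-H5 breaks. N4-H5 forms. The hydrogen moves from the carbon to the adjacent nitrogen, and we end at `O=C[C@@]1(CO)[NH2+:4][CH-:5]1`, where N4 now holds two hydrogens and a formal positive charge, while C5 keeps one hydrogen and bears a formal negative charge. The whole reaction is `O=C[C@@]1(CO)[NH:4][CH2:5]1>>O=C[C@@]1(CO)[NH2+:4][CH-:5]1`. So a neutral ring turns into a ring with two opposite formal charges on adjacent atoms.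

We write our questions on the board. Where do the atoms stand at the start of the stretch in which the bonds change, and what is the energy there? Where on that stretch does the transition state lie? How high is the barrier? Do the two bonds change in one stage or in several? And what does the molecule look like at the product end of the stretch?

Two conventions go up beside the questions. For the energies, what follows is electronic energy at B3LYP-D3(BJ)/def2-SVP in the gas phase wherever nothing else is named, with each barrier counted from the minimum at the reactant end of the path. For the bonds, by bond order is meant the Wiberg bond order in the IAO basis, by charge the IAO charge.

Now we walk along the path from the reactant end. At our opening point we look at the distance from H5 to N4 and at the bond that still ties H5 to C5: 6% into the stretch of the path in which the bonds change, the electronic energy at B3LYP-D3(BJ)/def2-SVP in the gas phase stands at 43.9 kcal/mol above the minimum at the reactant end of the path; N4-H5 is 1.63 Å long (bond order 0.06), C5-H5 is 1.12 Å long (0.86).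

Next we ask about the manner of the change. The calculation gives a plain answer here: along the path the bonds change in one stage. For each bond we can also mark where its own midpoint falls. By the calculation, N4-H5 reaches half of its change at 48% of the stretch of the path in which the bonds change, and C5-H5 reaches half of its change at 47% of that stretch.

Then the top of the path. Where is it? In the calculation, the transition state lies at 52% of that stretch, and judged by how far the bond changes have come, the transition state is central. For the height, the calculation gives a barrier of 64.0 kcal/mol in electronic energy above the minimum at the reactant end of the path at B3LYP-D3(BJ)/def2-SVP in the gas phase. On the same geometries, the second method gives a barrier of 63.1 kcal/mol in electronic energy above the minimum at the reactant end of the path at ωB97M-V/def2-TZVP//B3LYP-D3(BJ)/def2-SVP in the gas phase.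

What remains is the product end of the stretch. There we look again at the same two distances, now with the former H5 drawn on N4, and at the energy that the charge-separated ring has at that place. The calculation finds that 97% into the stretch of the path in which the bonds change, the electronic energy at B3LYP-D3(BJ)/def2-SVP in the gas phase stands at 56.1 kcal/mol above the minimum at the reactant end of the path; N4-H5 is 1.02 Å long (bond order 0.82), C5-H5 is 1.81 Å long (0.06).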